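The forecaster had the structures, `c1(C2SC[C@@H](N=2)C(=O)OC)cc[cH:3][cH:7][c:6]1O.F[C:5](F)F>>C1(=CC=[CH:3][C@@H:7]([C:5](F)(F)F)[C:6]1O)C1=N[C@H](CS1)C(OC)=O`, and the list of changing bonds; it had no number from any calculation. The step is an addition of a small carbon radical to a carbon of a six-membered aromatic ring. The bond that forms is C7-C5, and C7 is the ring carbon beside C6, which bears the hydroxyl group. Two things have to be known: how high the barrier stands, and how far C5 is from C7 at the saddle point.

What could be argued from the drawing alone? The forecaster reasoned that the trifluoromethyl radical was reactive and strongly electron-poor, so it should add readily to the ring. It reasoned that the new bond would be much stronger than the ring stabilization lost, so the step should be clearly exothermic. The transition state should therefore be early, with a long C7-C5 distance and little distortion at C7.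

What should decide the electronic part of the barrier? The forecaster thought the hydroxyl group would raise the electron density at C7, and that this would suit the radical. It judged the substituent on the ring carbon neighbouring C6 mildly electron-withdrawing, but it mistakenly expected that group to help spread the spin in the product; the group sits meta to C7, while the spin lies on the carbons ortho and para to C7. With only a hydrogen on C7, the electronic barrier should be small.

And the free energy? The forecaster reasoned that the cost of bringing two separate species together at the standard state would dominate, and that new soft vibrations would offset part of it. For the forming bond, it inferred a distance from early radical additions of this kind. The low barrier and strong exothermicity should point to that same range.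

Before any figure can be weighed, its meaning has to be fixed: the measure is gas-phase free energy (1 atm, 298 K, Grimme's treatment of low modes), from the separate molecules. The source of both geometries and energies is OrbMol v2, which is a neural network potential.

How high is the step? The calculation arrives at a barrier of 14.1 kcal/mol. The blind forecast of 11.5 kcal/mol for the barrier came out 2.6 kcal/mol too low. The energy balance of the step is a reaction energy that comes to -11.7 kcal/mol between the isolated, relaxed molecules of the two sides. The path began from one initial conformer.

What happens in the ring around C7? One ring bond shows C7-C6 of length 1.40 Å at the reactant end, a C7-C6 distance of 1.42 Å at the transition state and a C7-C6 distance of 1.50 Å at the end of the path. The other ring bond at that carbon shows C3-C7 measuring 1.38 Å at the reactant end, a C3-C7 distance of 1.41 Å in the transition structure and a C3-C7 distance of 1.50 Å at the product end of the path.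

That leaves the new bond, and the optimised structures give C7-C5 at 1.54 Å at the path's end and a C7-C5 distance of 2.20 Å at the transition state. The guess of 2.33 Å for C7-C5 was 0.13 Å too long. The potential stands in for ωB97M-V in def2-TZVPD. A fit to DFT on similar steps raised the energy of the separated reactants by four tenths of a kcal/mol.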